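`CN(C)C(=O)[C@@H:5](C)[CH2:1][N+:7](C)(C)[O-:6]>>CN(C)C(=O)[C:5](C)=[CH2:1].C[N:7](C)[OH:6]`

`C[C@@H:5](C(F)(F)F)[CH2:1][N+:7](C)(C)[O-:6]>>C[C:5](C(F)(F)F)=[CH2:1].C[N:7](C)[OH:6]`

Each of the two reactions drawn here, read from left to right, is a Cope elimination.

The core is the same in both reactions, and so are the bond changes. Each starting molecule is a neutral amine oxide: N7 carries a formal positive charge, two methyl groups and O6, which carries a formal negative charge. N7 is also bonded to the methylene carbon C1, and C1 is bonded to C5, which carries H5 and a methyl group. Three drawn changes to keep straight: H5-O6 forms, H5-C5 breaks and C1-N7 breaks. C5-C1 rises to a double bond.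

The one changed group is the remaining substituent on C5. In the dimethylcarbamoyl member, C5 is bonded to the carbonyl carbon of an amide whose nitrogen carries two methyl groups. In the trifluoromethyl member, C5 is bonded to a carbon carrying three fluorines. Either way, the group sits directly on a reacting atom.

Each reaction gives two neutral products. One is dimethylhydroxylamine, built around N7 and O6 with the former H5 now on O6, and it is the same molecule in both. The other is an alkene with a terminal methylene at C1; its C5 carries the methyl group and the member's own group.

Gaps of 1.0 kcal/mol or less are left uncalled; for either member a barrier is the height above the reactant at its lowest located minimum; every barrier below is an electronic energy in the gas phase; one set of geometries, from B3LYP-D3(BJ)/def2-SVP, serves both levels.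

The barriers at B3LYP-D3(BJ)/def2-SVP are 17.7 kcal/mol for the dimethylcarbamoyl member and 15.8 kcal/mol for the trifluoromethyl member; between the two lies a gap of 1.9 kcal/mol, the trifluoromethyl member being the lower.

At ωB97M-V/def2-TZVP, the dimethylcarbamoyl member has a barrier of 23.1 kcal/mol and the trifluoromethyl member one of 23.5 kcal/mol; at 0.4 kcal/mol apart the two are too close to call.

The change from B3LYP-D3(BJ)/def2-SVP to ωB97M-V/def2-TZVP moves the dimethylcarbamoyl member's barrier by +5.4 kcal/mol and the trifluoromethyl member's by +7.7 kcal/mol; taken as the trifluoromethyl member's barrier less the dimethylcarbamoyl member's, the gap is -1.9 kcal/mol at B3LYP-D3(BJ)/def2-SVP and +0.4 kcal/mol at ωB97M-V/def2-TZVP, a move of 2.3 kcal/mol.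

Taking the counted pairs of the class together, 64 pairs of 80 reactions, barriers move by 9.1 kcal/mol in the median, gaps by 1.9 kcal/mol, each taken without its sign; in eight of ten pairs the gap moves by 2.8 kcal/mol at most; where the gap is called at B3LYP-D3(BJ)/def2-SVP, in 56 pairs, the order holds at ωB97M-V/def2-TZVP in 42, turns in none and is too close to call in 14; the class's count takes in this pair too.

Should a further pair of this class come up, the gap at B3LYP-D3(BJ)/def2-SVP stands for the gap at ωB97M-V/def2-TZVP, give or take 2.8 kcal/mol in eight cases of ten; against a gap's 1.9 kcal/mol, a barrier's own median move is 9.1 kcal/mol: twice as much or more; these numbers leave aside how near either level comes to the truth.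

The gap of this pair moves by 2.3 kcal/mol, which lies within the 2.8 kcal/mol that covers eight cases of ten; the pair's order, called at B3LYP-D3(BJ)/def2-SVP, comes too close to call at ωB97M-V/def2-TZVP.

How often such an estimate holds was counted on some computed cases of the class; for further cases it may hold less often.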